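Read the groups off the drawn step, `c1ncsc1/C=C/C=C/C(/[CH:9]=[CH:4]/C=C/c1scnc1)=O.[CH:2]1=[CH:8]C[CH:5]=[CH:1]1.c1cc(ccc1)Nc1c(=O)c(=O)c1Nc1ccccc1>>[CH:1]1[C@H:5]2[C@H:4]([C@@H:9]([C@H:8](C2)[CH:2]=1)C(=O)/C=C/C=C/c1cncs1)/C=C/c1cncs1.c1(c(c(Nc2ccccc2)c1Nc1ccccc1)=O)=O`. In the substrate, C9 is bonded to the ketone carbon, and C4 bears a vinyl group that ends in a thiazole ring. In the cyclopentadiene, C5 and C8 are the two ends of the diene, and its methylene carbon joins them. C1 and C2 lie between them on the other side of the ring. The diphenylsquaramide is drawn the same on both sides.

Which bonds have to change? C4-C5 and C9-C8 form. C9-C4 turns into a single bond, as do C5-C1 and C2-C8, while C1-C2 becomes a double bond. In the product, the methylene carbon bridges C5 and C8. In kind, the step is a Diels-Alder reaction of an unsaturated carbonyl compound with a squaramide beside it.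

What should these groups do? The forecaster had the structures, the bonds that change, the method and the questions, and no number. The forecaster reasoned that the ketone would polarise the alkene and make C4 the electrophilic end, with C9 much less electrophilic. It expected C4-C5 to be the shorter of the two new bonds at the transition state, with C9-C8 clearly longer. The forecaster pictured the two nitrogen-hydrogen groups of the diphenylsquaramide clasping the ketone oxygen, and it thought this would increase the imbalance. It reasoned that the vinyl group on C4 might limit how short C4-C5 could become. The forecaster judged the barrier against that of simple enones with cyclopentadiene. The substituent on C4 and the extended conjugation should raise it slightly, while the clasp on the oxygen should lower it by more. The energies and coordinates were produced by OrbMol v2, which is a neural network potential. The potential mimics ωB97M-V/def2-TZVPD. Geometries and energies both carry a correction from a small network taught on related steps at the potential's target DFT level.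

How long are the two new bonds at the transition state? The optimised structure shows lengths of 2.08 Å for C4-C5 and 2.34 Å for C9-C8 at the transition state. The guess of 2.08 Å for C4-C5 turned out right to the printed digit. The guess of 2.62 Å for C9-C8 came out 0.28 Å too long. In the product, the calculation shows C4-C5 at 1.57 Å in the path's last minimum and a C9-C8 distance of 1.58 Å at the product end.

Now the bond orders: GFN2-xTB yielded the bond orders, of Wiberg's kind. The two new bonds appear as C4-C5 with a bond order of 0.37 at the saddle and C9-C8 with a bond order of 0.24. The ring of the cyclopentadiene has C5-C1 with a bond order of 1.41, C1-C2 with a bond order of 1.41 and C2-C8 with a bond order of 1.48. In the substrate part, the computed structure has C9-C4 with a bond order of 1.37.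

How high does the barrier lie? Gas-phase electronic energy is meant, measured from the starting minimum; at the start of the path the molecules lie together as one complex. The calculation shows an activation barrier of 17.8 kcal/mol. The blind guess of 12.0 kcal/mol for the barrier turned out 5.8 kcal/mol too low. One arrangement and conformer of the partners was followed, and a lower one may exist.

Where does the step end? The answer is a -18.5 kcal/mol reaction energy between the minima at either end, where the products lie together as one complex. Not drawn is a hydrogen bond at all three points, from a hydrogen on nitrogen of the diphenylsquaramide to a carbonyl oxygen (two bonds from C9). A hydrogen bond that is not drawn joins another hydrogen on nitrogen of the diphenylsquaramide to a carbonyl oxygen (two bonds from C9) at all three points. The carbonyl group on the alkene lies away from the diene (exo), and the other approach is not told here.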